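`N#C[C:1]([CH:2]=[CH2:9])=[CH2:3].O=[N+]([O-])[C:6]#[C:4]C(F)(F)F>>N#C[C:1]1=[CH:2][CH2:9][C:4](C(F)(F)F)=[C:6]([N+](=O)[O-])[CH2:3]1`

`C[C:1]([CH:2]=[CH2:9])=[CH2:3].O=[N+]([O-])[C:6]#[C:4]C(F)(F)F>>C[C:1]1=[CH:2][CH2:9][C:4](C(F)(F)F)=[C:6]([N+](=O)[O-])[CH2:3]1`

Read from left to right, both reactions drawn here are of one class: each is a Diels-Alder reaction with an alkyne as the dienophile.

The cyano member and the methyl member differ at one position: C1 carries a cyano group in the cyano member and a methyl group in the methyl member. One molecule in each reaction is a diene, a chain of four carbons running C3, C1, C2, C9, with double bonds at C1-C3 and C2-C9; C3 and C9 are its methylene ends. The partner is the same alkyne in both members, with a triple bond between C4 and C6; C4 bears a trifluoromethyl group and C6 a nitro group.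

Two bonds form in each reaction: C9-C4 joins one diene end to the carbon bearing the trifluoromethyl group, and C3-C6 joins the other end to the carbon bearing the nitro group. As drawn, C1-C3 drops to a single bond, C9-C2 drops to a single bond, C2-C1 rises to a double bond, and C4-C6 drops to a double bond. The varied group stands on C1, an inner carbon of the diene. C1 forms neither new bond, and it is bonded directly to C3, which forms C3-C6.

Each product is a six-membered carbon ring with double bonds at C1-C2 and C4-C6 and methylene groups at C3 and C9. Its C1 bears the cyano group in the cyano member and the methyl group in the methyl member.

Which barrier is the lower is said only for gaps over 1.0 kcal/mol; the barriers are given in electronic energy, all of them at B3LYP-D3(BJ)/def2-SVP; one set of geometries, from the gas phase, serves both media; both members' barriers are counted from the separated molecules.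

The cyano member's barrier stands at 5.9 kcal/mol and the methyl member's at 2.8 kcal/mol in the gas phase: the two lie 3.1 kcal/mol apart, and the methyl member has the lower barrier.

In a conductor-like polarizable continuum model of toluene one finds a barrier of 5.2 kcal/mol for the cyano member and of 2.2 kcal/mol for the methyl member: the two lie 3.0 kcal/mol apart, and the methyl member has the lower barrier.

Between the gas phase and the conductor-like model of toluene the two barriers move by -0.7 kcal/mol (the cyano member) and -0.6 kcal/mol (the methyl member); the methyl member's barrier less the cyano member's makes a gap of -3.1 kcal/mol before the change and of -3.0 kcal/mol after, a move of 0.1 kcal/mol.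

Across 210 counted pairs of 233 reactions in this class, a barrier's move has a median size of 0.3 kcal/mol, a gap's move one of 0.2 kcal/mol, and eight of ten gaps move by no more than 0.5 kcal/mol; of the 135 pairs with a called gap in the gas phase the order is the same in the conductor-like model of toluene for 126, the other way round for none and too close to call for 9; the class's count takes in this pair too.

If a further pair of this class is in question, the gap in the conductor-like model of toluene is estimated as the gap in the gas phase, plus or minus 0.5 kcal/mol in eight cases of ten; the barriers themselves move somewhat further: 0.3 kcal/mol in the median against 0.2 kcal/mol, less than twice as far; these numbers leave aside how near the continuum model comes to the truth.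

With 0.1 kcal/mol, the move of this pair's gap lies within the allowance of 0.5 kcal/mol; the methyl member has the lower barrier in the gas phase and in the conductor-like model of toluene alike: the order holds.

How often such an estimate holds was counted on some computed cases of the class; for further cases it may hold less often.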